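A: Start with the structures as drawn: `c1cncc(/[CH:1]=[CH:3]/[O:2][CH2:6][CH:7]=[CH2:9])c1>>c1cncc([C@@H:1]([CH2:9][CH:7]=[CH2:6])[CH:3]=[O:2])c1`. On the left, C1 carries a pyridine ring and one hydrogen, and a double bond joins it to C3.

B: And what stands next to C3?

A: C3 carries one hydrogen and O2, so the oxygen is an enol ether oxygen. O2 is joined on its other side to the methylene C6, and C6 leads through C7 to the terminal methylene C9: an allyl group with its double bond between C7 and C9.

B: Read me the chain from end to end.

A: C1, C3, O2, C6, C7, C9: six atoms in a row, a double bond at each end and the oxygen in the third place.

B: What does the right-hand side do with those ends?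

A: The product is `[CH2:6]=[CH:7][CH2:9][C@@H:1]([CH:3]=[O:2])c1cccnc1`, an aldehyde. C1 and C9 are now bonded, and C1 bears the pyridine ring, one hydrogen, the formyl carbon C3 and the chain through C9. C1 is a stereocentre as drawn.

B: Which bonds change, then?

A: C1-C9 forms and O2-C6 breaks. C3-O2 rises to a double bond, and so does C6-C7. C1-C3 drops to a single bond, and so does C7-C9.

B: What becomes of the allyl unit?

A: It changes its point of attachment. C6 begins as the methylene on oxygen and ends as the terminal alkene carbon; C9 begins as the terminal alkene carbon and ends as the methylene on C1. C7 stays in the middle.

B: And the pyridine ring?

A: Its bonds stay as drawn on both sides, and it stays on C1.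

B: What shape do the reacting atoms take at the saddle point?

A: They form a ring of six atoms, a chair.

B: How high is the barrier for this step?

A: Energies are electronic, at B3LYP-D3(BJ)/def2-SVP; the barrier is counted from the minimum at the reactant end of the path; each number in a solvent rests on single points at the gas-phase geometries and is set against the gas phase; 0.5 kcal/mol or less counts as about the same. The calculation gives the step a barrier of 25.6 kcal/mol in the gas phase.

B: With the conductor-like model, acetonitrile lowers the barrier by 0.8 kcal/mol; toluene lowers it by 0.4 kcal/mol: the second counts as about the same as in the gas phase.

A: With SMD, acetonitrile lowers the barrier by 0.4 kcal/mol; toluene lowers it by 0.2 kcal/mol: both count as about the same as in the gas phase.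

B: The conductor-like model and SMD lie within 0.5 kcal/mol of each other in the barrier, for each solvent.

A: Charges are IAO charges.

B: The labelled atoms are C1, C3, O2, C6, C7 and C9 of the chain as drawn; at them C1-C9 forms, O2-C6 breaks, C3-O2 and C6-C7 rise to double bonds, and C1-C3 and C7-C9 drop to single bonds.

A: At the transition state the labelled atoms bear 0.16 e more charge, signs aside, than at the reactant end of the path. In every 100 steps computed alike whose labelled atoms bear over 0.10 e more charge, signs aside, at the transition state, acetonitrile in the conductor-like model lowers the barrier in 73, raises it in 7 and leaves it about the same in 20: this step belongs to the 73 with the lower barrier; in SMD acetonitrile leaves this step's barrier about the same.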